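`COC(=O)C[C:3]#[N+:5][N-:6][CH:4]=[CH2:8]`

On the left of the step, C3 carries a methylene group with a methyl ester on it, and the other end of the chain, C8, carries only hydrogens: `COC(=O)C[C:3]#[N+:5][N-:6][CH:4]=[CH2:8]>>COC(=O)C[C:3]1=[N:5][N:6]=[CH:4][CH2:8]1`. As drawn, from left to right, this step is a 1,5-electrocyclisation of an N-vinyl nitrile imine.

The starting molecule is an open chain of five atoms in the order C3, N5, N6, C4, C8, with the ester side chain on C3. Reading along it, C3 is triply bonded to N5, and N5 bears a formal plus charge and is bonded to N6. N6 bears a formal minus charge and is bonded to C4, and C4 is doubly bonded to C8. The molecule is neutral overall, with its two formal charges on neighbouring nitrogens. C3 holds no hydrogen. Its only other neighbour is the methylene carbon, which carries the ester carbonyl and its methoxy group. A single methylene carbon separates that carbonyl from C3. C4 bears one hydrogen and C8 bears two, and neither carries any other substituent.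

Setting the two sides of the step against each other shows what has to change. C3 and C8, the two ends of the chain, are unbonded on the left and bonded on the right: C3-C8 is the new bond, and it is the one bond that forms. As drawn, no bond breaks. C3-N5 is triple on the left and double on the right. C4-C8 drops to a single bond. N6-C4 rises to a double bond.

The product `COC(=O)C[C:3]1=[N:5][N:6]=[CH:4][CH2:8]1` is a neutral five-membered ring of three carbons and two nitrogens, with the ester side chain on ring carbon C3 and C8 as its methylene.

B3LYP-D3(BJ)/def2-SVP, gas phase, for energies, geometries and harmonic frequencies alike; in this class one molecule passes through the saddle point, and both barriers count from the reactant at its lowest located minimum. The energy that vibrations keep at absolute zero, the zero-point energy, differs between starting point and saddle point: that difference is added. The barrier goes from 16.8 kcal/mol in electronic energy to 16.1 kcal/mol with zero-point energy: by -0.7 kcal/mol. 99 reactions of the class are counted: their median correction is -0.7 kcal/mol, and four of five run from -0.8 kcal/mol to -0.5 kcal/mol. Among these reactions a correction of -0.7 kcal/mol brought the electronic barrier to the one with zero-point energy, within a margin of 0.2 kcal/mol, in at least four cases in five. For this reaction the median correction gives 16.1 kcal/mol, the computed barrier 16.1 kcal/mol: a gap of 0.0 kcal/mol, inside the margin.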